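Read the drawing before anything else: `CC(C)([N+](=O)[O-])[C:4]#[CH:6].C[S:2][OH:5]>>CC(C)([N+](=O)[O-])[C:4](=[CH2:6])[S@@:2](C)=[O:5]`. At the triple bond, C4 carries a quaternary carbon with two methyl groups and a nitro group, while C6 is the terminal carbon with its own hydrogen. In the other molecule, S2 carries a methyl group and O5, and O5 carries H5. Partner A is `[CH:6]#[C:4]C(C)(C)[N+](=O)[O-]`, which bears C4 and C6, and partner B is `C[S:2][OH:5]`, which bears S2, O5 and H5. As drawn, from left to right, this step is a syn addition of a sulfenic acid to an alkyne over five centres, giving the vinyl sulfoxide.

What must change can be read off both sides. C6-H5 forms, C4-S2 forms and O5-H5 breaks, while S2 keeps O5 and ends as the sulfur of a sulfoxide. None of this says what the path looks like, so what has to be known? Does the path pass through a stopping point? How far has each bond moved at the saddle point? Which partner gives electrons, and what does each partner pay to be bent into shape?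

Take the path itself. The path has a single stage. Its saddle point has 1.50 Å for C6-H5 and 2.35 Å for C4-S2 and 1.12 Å for O5-H5 at the transition state. A length needs a reference, and the ends of the path supply one: O5-H5 measuring 0.98 Å at the reactant end of the path, then C6-H5 measuring 1.10 Å at the product end of the path and C4-S2 measuring 1.85 Å.

A sceptic wants a second measure beside the lengths. The charges are IAO charges and the bond orders are of Wiberg's kind, in the IAO basis, at B3LYP-D3(BJ)/def2-SVP. How far has the bond to sulfur come? C4-S2 has covered 48% of the way to its product bond order at the transition state. And the two bonds at H5? C6-H5 has covered 35% of the way to its product bond order, and O5-H5 has covered 32% of the way to its product bond order. Set side by side, at the transition state, C6-H5 and O5-H5 are about equally far along, and at the transition state, O5-H5 is less advanced than C4-S2. Where does that leave the saddle point between the two ends? The three forming and breaking bonds have made 38% of their change in bond order on average at the transition state, and the transition state is early.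

Now the direction of electron flow. Partner B has given up 0.22 e of charge at the transition state, and the frontier orbitals stand beside that: the gap from the HOMO of partner A to the LUMO of partner B at B3LYP-D3(BJ)/def2-SVP, 7.7 eV, is larger than the gap from the HOMO of partner B to the LUMO of partner A at B3LYP-D3(BJ)/def2-SVP, 4.3 eV. The atom to inspect is S2, where a charge of 0.33 e on S2 at the reactant end of the path gives way to a charge of 0.63 e on S2 at the transition state.

The remaining questions concern energy. Barriers are counted from the complex of the two partners; unless something else is named they are given in electronic energy, in the gas phase, at ωB97M-V/def2-TZVP//B3LYP-D3(BJ)/def2-SVP. What does the bending cost? The electronic distortion energy of partner B at B3LYP-D3(BJ)/def2-SVP in the gas phase, 13.8 kcal/mol, is smaller than that of partner A, 21.6 kcal/mol. Against that cost stands an electronic interaction energy of -33.1 kcal/mol between the two distorted partners at the transition state at B3LYP-D3(BJ)/def2-SVP in the gas phase.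

How high is the climb? The calculation gives a barrier of 18.0 kcal/mol in electronic energy above the complex of the two partners at ωB97M-V/def2-TZVP//B3LYP-D3(BJ)/def2-SVP in the gas phase. And where does the step end? The path closes with a -23.0 kcal/mol reaction energy in electronic energy between the minima at the two ends of the path at ωB97M-V/def2-TZVP//B3LYP-D3(BJ)/def2-SVP in the gas phase.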